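`C=C(C)/[N:5]=[O+:1]\[CH2-:7].[CH4:2]`

The bonds of this reaction change within a ring of five atoms: C2, H2, N5, O1 and C7. Three of these atoms belong to the first reactant, `C=C(C)/[N:5]=[O+:1]\[CH2-:7]`, in which N5 is drawn doubly bonded to the positively charged O1 and O1 is joined to the methylene carbon C7, which carries the negative formal charge. N5 also bears an isopropenyl group, which appears unchanged in the product. The other two ring atoms come from methane, `[CH4:2]`, which contributes the carbon C2 and one of its hydrogens, H2. The product is `C=C(C)[NH:5][O:1][CH2:7][CH3:2]`. A comparison of the drawn structures gives the list of events. The bond C7-C2 forms and turns the methylene end into part of an ethyl group on O1. The bond N5-H2 forms and places the hydrogen on nitrogen. The bond C2-H2 breaks. In the product all formal charges are gone, and N5 is linked to O1 by a single bond.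

The structures leave several questions open. Does the path run through an intermediate, or does it go through in a single passage? Where on the path does the transition state lie? Which of the three changes has come further at that point? How high is the barrier?

Two conventions are needed for the answers. For the bonds, by bond order is meant the Wiberg bond order in the IAO basis. For the energies, the level is B3LYP-D3(BJ)/def2-SVP in the gas phase and the energies are given in electronic energy, unless something else is named; a barrier is counted from the complex of the two partners.

The path is followed from the reactant end, and the quantities to look at are the two distances across the ring, from C7 to C2 and from N5 to H2, and the bond of methane that holds H2. The calculation gives the following near the start: 2% into the stretch of the path in which the bonds change, the electronic energy at B3LYP-D3(BJ)/def2-SVP in the gas phase stands at 9.8 kcal/mol above the complex of the two partners; C7-C2 is 2.72 Å long (bond order 0.04), N5-H2 is 1.93 Å long (0.06), C2-H2 is 1.10 Å long (0.91).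

The next thing to look at is the top of the profile and its place on the path. According to the calculation, the transition state lies at 50% of the stretch of the path in which the bonds change. The extent of bond change offers a second measure of the same point, and by it judged by how far the bond changes have come, the transition state is early.

How do the three changes stand relative to one another at the saddle point? The transfer of the hydrogen involves two bonds, and the calculation finds that at the transition state, C2-H2 and N5-H2 are about equally far along. For the two new bonds, at the transition state, N5-H2 and C7-C2 are about equally far along. As for the form of the whole profile, the path runs in one stage.

The height of the top is the next question. The calculation gives a barrier of 26.4 kcal/mol in electronic energy above the complex of the two partners at B3LYP-D3(BJ)/def2-SVP in the gas phase. With energies evaluated on the same geometries by the second method, the result is a barrier of 24.8 kcal/mol in electronic energy above the complex of the two partners at ωB97M-V/def2-TZVP//B3LYP-D3(BJ)/def2-SVP in the gas phase.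

What remains is the product end, where the same three atom pairs are inspected once again, now with H2 on nitrogen and C2 attached to the former methylene carbon. There the calculation gives this state of the ring: 98% into the stretch of the path in which the bonds change, the electronic energy at B3LYP-D3(BJ)/def2-SVP in the gas phase stands at -22.7 kcal/mol above the complex of the two partners; C7-C2 is 1.95 Å long (bond order 0.92), N5-H2 is 1.02 Å long (0.87), C2-H2 is 1.99 Å long (0.03).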